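How high is the barrier for this step? Begin with the drawing.

`[RhH:1]<-1(<-[CH2:2]=[CH:5]1CN(C(=O)[C@H](C(C)(C)C)N)CC#N)(<-[C-:3]#[O+])(<-[C-]#[O+])<-[P](C)(C)c1ccccc1>>[Rh:1](<-[C-]#[O+])([C@@H:5]([CH3:2])CN(CC#N)C(=O)[C@H](C(C)(C)C)N)(<-[P](c1ccccc1)(C)C)<-[C-:3]#[O+]`

The structures and energies are those of OrbMol v2, which is a neural network potential.

What sits on the metal? At the start Rh1 bears dimethylphenylphosphine and two carbon monoxide ligands. Rh1 also carries the hydrogen H1 and holds the alkene side-on through C2 and C5. C2 is the terminal methylene carbon. C5 bears a methylene group that leads to an amide nitrogen, and this nitrogen carries a cyanomethyl group and an acyl group. The acyl group has a stereocentre with an amino group and a tert-butyl group.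

Which atoms move? As drawn, C2-H1 forms, and Rh1-H1 and Rh1-C2 break. On the far side of the drawing, C2 has become a methyl group on C5, and C5 stays on Rh1 as a new stereocentre. The phosphine and the carbon monoxide ligands remain on the metal. The drawing shows an insertion of an alkene into a rhodium-hydrogen bond that gives the branched alkyl.

The drawing leaves questions open. How does the alkene lie towards the hydrogen? At the start the alkene lies across the line from Rh1 to H1, so its turn is part of the climb. What about other arrangements around the metal? Forms with the ligands rearranged were not computed.

Now follow the atoms along the path. Take the metal and its hydrogen. Rh1-H1 is 1.57 Å at the start and 1.63 Å at the transition state. At the transition state C2-H1 is 1.60 Å, at the end 1.09 Å. How does the metal hold the alkene carbons at the top of the climb? Rh1-C2 is 2.26 Å in the transition structure, and at the transition state Rh1-C5 measures 2.15 Å. The angle C5-Rh1-H1 is 79° at the saddle, and at the saddle point the angle Rh1-H1-C2 comes to 89°. What happens between the alkene carbons? C5-C2 is 1.39 Å at the start, 1.42 Å at the saddle point and 1.53 Å at the end. And the carbon monoxide carbon C3? At the saddle point Rh1-C3 reads 1.90 Å; it is 1.93 Å at the start and 1.90 Å at the end.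

The energies come next. OrbMol v2 was fitted to ωB97M-V/def2-TZVPD, and a small network taught at that level on like steps corrected the electronic energies. What do they leave out? Zero-point energy is missing from the electronic energies, while a hydrogen moves in this step. Counting starts at the starting minimum, with gas-phase electronic energy. On that scale the step has a barrier of 15.4 kcal/mol. The path was traced from one initial conformer. And where does the path finish? The step ends 6.8 kcal/mol below its start.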